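Look at the drawing before anything else: `O=C(c1[c:4](cc(s1)C#CC)[O-:5])C.c1cc(ccc1[CH2:9][Br:6])F>>[c:4]1([O:5][CH2:9]c2ccc(F)cc2)cc(C#CC)sc1C(C)=O.[Br-:6]`. On the left you have two molecules, the substrate and the fluorobenzyl bromide. What sits on the reacting atoms? In the substrate, O5 carries the negative charge and is bonded to C4, a carbon of a five-membered ring that contains sulfur. The ring carbon between C4 and sulfur bears an acetyl group, and the other carbon bonded to sulfur bears a propynyl group. In the fluorobenzyl bromide, C9 is a methylene carbon joined to Br6 and to a ring of six carbons, and fluorine sits on the ring carbon opposite the one that holds C9.

In kind, the step is a substitution of halide by an aryloxide.

What has to change? Compare the two sides of the arrow. O5-C9 forms and C9-Br6 breaks: on the right, O5 is bonded to C9 and bromide stands alone. That leaves you four questions. How long are these two bonds at the saddle point? How far has each one changed there? Which partner gives up charge? And how large is the barrier?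

Take the distances. The computed saddle point shows lengths of 2.05 Å for O5-C9 and 2.49 Å for C9-Br6 at the saddle point. Set the two other pictures beside those: the computation finds C9-Br6 of length 1.98 Å at the start of the path and an O5-C9 distance of 1.43 Å in the path's last minimum.

Now for how far each bond has changed: GFN2-xTB provided both the charges and the Wiberg bond orders. The saddle point carries an O5-C9 bond order of 0.29 at the saddle alongside a C9-Br6 bond order of 0.47. What about the bond between the ring and the oxygen? C4-O5 is drawn as a single bond on both sides of the arrow. The same structure gives it a C4-O5 bond order of 1.33.

Which partner gives? The substrate has given up charge at the saddle point, and the fluorobenzyl bromide has taken up charge at the saddle point.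

That leaves the height. The origin of the energies and structures is a neural network potential named OrbMol v2. For the energies, keep in mind the setting: gas-phase electronic energy, with barriers measured from the complex of both partners, where nothing else is named. In the calculation, this step has a 14.6 kcal/mol barrier. The path was followed from a single starting conformer. The potential approximates ωB97M-V in def2-TZVPD.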